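`N#C[C:8]([CH:6]=[CH2:9])=[CH2:4].N#C[C:1]#[CH:3]`

The ring of reacting atoms at the saddle point has six members, C4, C8, C6, C9, C3 and C1, in the step `N#C[C:8]([CH:6]=[CH2:9])=[CH2:4].N#C[C:1]#[CH:3]>>N#C[C:8]1=[CH:6][CH2:9][CH:3]=[C:1](C#N)[CH2:4]1`. The step drawn here, read from left to right, is a Diels-Alder reaction with an alkyne as the dienophile. In the drawn structures, C4, C8, C6 and C9 form the four-carbon chain of `[CH2:9]=[CH:6][C:8](=[CH2:4])C#N`, which has two carbon-carbon double bonds and a cyano group on C8. C1 and C3 are the triply bonded carbons of `[CH:3]#[C:1]C#N`, and C1 carries the second cyano group. Two bonds form, C9-C3 and C4-C1, and they close a six-carbon ring in `N#C[C:8]1=[CH:6][CH2:9][CH:3]=[C:1](C#N)[CH2:4]1`. C6-C8 rises to a double bond, while C9-C6 and C8-C4 drop to single bonds. C3-C1, triple in the drawing, drops to a double bond. The saddle point and the minima on both sides were optimised at B3LYP-D3(BJ)/def2-SVP, and every other level here is a single point on those geometries. How high is the barrier at each level, and what energy separates the two sides of the step? Unless the sentence names something else, read every energy as electronic energy at B3LYP-D3(BJ)/def2-SVP in the gas phase and every barrier as measured from the separated molecules. The optimisation level gives a 14.8 kcal/mol barrier above the separated molecules, in electronic energy at B3LYP-D3(BJ)/def2-SVP in the gas phase. For the two ends of the step, the calculation finds a reaction energy that comes to -68.8 kcal/mol between the separate, relaxed molecules of the two sides, in electronic energy at B3LYP-D3(BJ)/def2-SVP in the gas phase. What appears when only the basis set is changed? On those geometries, the calculation yields a 16.9 kcal/mol barrier above the separated molecules, in electronic energy at B3LYP-D3(BJ)/def2-TZVP//B3LYP-D3(BJ)/def2-SVP in the gas phase. Its companion for the two ends of the step is a reaction energy that comes to -62.3 kcal/mol between the separate, relaxed molecules of the two sides, in electronic energy at B3LYP-D3(BJ)/def2-TZVP//B3LYP-D3(BJ)/def2-SVP in the gas phase. Set against B3LYP-D3(BJ)/def2-SVP, B3LYP-D3(BJ)/def2-TZVP//B3LYP-D3(BJ)/def2-SVP raises the barrier, counted from the separated molecules, by 2.1 kcal/mol; both barriers are in electronic energy in the gas phase. The next question concerns a change of functional with this basis set kept. Here the saddle point stands at a 20.0 kcal/mol barrier above the separated molecules, in electronic energy at M06-2X/def2-TZVP//B3LYP-D3(BJ)/def2-SVP in the gas phase. The ends of the step are separated by a reaction energy that comes to -65.6 kcal/mol between the separate, relaxed molecules of the two sides, in electronic energy at M06-2X/def2-TZVP//B3LYP-D3(BJ)/def2-SVP in the gas phase. Set against B3LYP-D3(BJ)/def2-SVP, M06-2X/def2-TZVP//B3LYP-D3(BJ)/def2-SVP raises the barrier, counted from the separated molecules, by 5.2 kcal/mol; both barriers are in electronic energy in the gas phase. One further functional remains, again with the same basis set. On the same geometries, this level gives a 20.5 kcal/mol barrier above the separated molecules, in electronic energy at ωB97M-V/def2-TZVP//B3LYP-D3(BJ)/def2-SVP in the gas phase. For the ends of the step, it gives a reaction energy that comes to -68.3 kcal/mol between the separate, relaxed molecules of the two sides, in electronic energy at ωB97M-V/def2-TZVP//B3LYP-D3(BJ)/def2-SVP in the gas phase. Set against B3LYP-D3(BJ)/def2-SVP, ωB97M-V/def2-TZVP//B3LYP-D3(BJ)/def2-SVP raises the barrier, counted from the separated molecules, by 5.7 kcal/mol; both barriers are in electronic energy in the gas phase.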